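`[CH:3]#[CH:8].c1coc(O[BH:4]Oc2ccco2)c1`

Two furyloxy groups sit on the boron atom B4 of the borane, and the third group on B4 is the hydrogen H4. The two carbons of the alkyne, C3 and C8, each carry one hydrogen of their own. The reaction as drawn is `[CH:3]#[CH:8].c1coc(O[BH:4]Oc2ccco2)c1>>c1coc(O[B:4](Oc2ccco2)[CH:3]=[CH2:8])c1`. The step drawn here, read from left to right, is a hydroboration of an alkyne by a free monomeric borane, boron and hydrogen adding to one side over four centres.

What are the two molecules on the left? The species `[CH:3]#[CH:8]` is ethyne, in which a triple bond joins C3 and C8. The species `[BH:4](Oc1ccco1)Oc1ccco1` is the borane, and B4 in it has three neighbours: H4 and two oxygens. Each of these oxygens links boron to a carbon of a furan ring. That ring has five members, four carbons and one oxygen, and the carbon bearing the link stands next to the ring oxygen. The two rings are alike as drawn.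

What stands on the right? The product `[CH2:8]=[CH:3][B:4](Oc1ccco1)Oc1ccco1` is a single molecule that holds every atom of both reactants. A double bond joins C3 and C8. C3 bears B4 and one hydrogen, and C8 is a methylene end that bears the former H4 and one further hydrogen.

Which bonds are new, and which are gone? Two bonds form, C3-B4 and C8-H4, and one breaks, B4-H4. H4 passes from B4 to C8.

Does it matter which alkyne carbon takes the boron? The two ends of ethyne are alike as drawn, so boron on C8 gives the same molecule.

The two levels differ in how the energy is computed, not in the structures: the geometries are those of B3LYP-D3(BJ)/def2-SVP; each reaction energy is taken between the separate, relaxed molecules of the two sides; the energies are electronic, in the gas phase. The reaction energy of this step is -47.8 kcal/mol at M06-2X/def2-TZVP, -49.9 kcal/mol at ωB97M-V/def2-TZVP; the shift is -2.1 kcal/mol. Within the class, over 104 counted steps, shifts run from -2.3 kcal/mol to -1.4 kcal/mol in eight cases of ten, with a median of -1.9 kcal/mol; this step is among those counted and lies inside that span. Given a further step of the class, the estimate of the reaction energy at ωB97M-V/def2-TZVP is the value at M06-2X/def2-TZVP less 1.9 kcal/mol; 0.5 kcal/mol is the margin, that span's farthest reach from its median; the margin tells how well the one level can stand in for the other in this class, not how accurate either is. Applied to this step, the rule turns -47.8 kcal/mol into -49.7 kcal/mol (less 1.9 kcal/mol), where ωB97M-V/def2-TZVP gives -49.9 kcal/mol, a gap of 0.2 kcal/mol, inside the margin.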